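Which groups sit on or next to the reacting atoms in `O=C1CC[N+:7](=[CH2:1])[N-:2]1.C[Si](C)(C)[C:6]#[CH:4]>>C[Si](C)(C)[C:6]1=[CH:4][CH2:1][N:7]2CCC(=O)[N:2]21`?

The step drawn here, read from left to right, is a 1,3-dipolar cycloaddition of an azomethine imine to an alkyne.

The azomethine imine is a five-membered ring built from N2, N7, a carbonyl carbon and two methylene carbons. N7 bears the positive formal charge and holds C1, a methylene end outside the ring, by a double bond. N2 bears the negative formal charge, and the carbonyl group stands right beside it in the ring.

What does the other molecule bring? It is a terminal alkyne: C4 carries a hydrogen, C6 carries the trimethylsilyl group, and a triple bond joins the two carbons.

What stands on the product side? One neutral molecule stands there, with two five-membered rings that share the bond between the two nitrogen atoms; both formal charges are gone.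

Which bonds are new, and which are gone? Two bonds form, C1-C4 and N2-C6, and they close the second ring. C1-N7 drops to a single bond. C4-C6, triple in the alkyne, is a double bond in the product. No bond is lost outright.

Which end of the alkyne goes where? As drawn, C6, with its trimethylsilyl group, is bonded to N2, and C4, with its hydrogen, is bonded to C1.

The two reaction energies told here are taken between the separate, relaxed molecules of the two sides, as the product side's energy less the reactant side's; the geometries, the harmonic frequencies and the energies all come from one level, B3LYP-D3(BJ)/def2-SVP in the gas phase; throughout this class two molecules become one.

This step's reaction energy: -59.4 kcal/mol in electronic energy, -54.9 kcal/mol with zero-point energy; the correction is +4.5 kcal/mol.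

The correction is a change in zero-point energy, the energy that every vibration keeps even at absolute zero: two molecules end as one, so free motion has turned into further vibrations, and the product side holds more zero-point energy.

Leaving the class aside and counting all 22,029 computed steps in which two molecules become one, none larger than 28 non-hydrogen atoms, the median correction is +4.5 kcal/mol, four in five from +3.4 kcal/mol to +5.6 kcal/mol; for a similar step of a class not counted here: add 4.5 kcal/mol to its electronic reaction energy; margin 1.1 kcal/mol. That margin comes from the classes counted, most of them cycloadditions, and holds less often outside them.

Set apart as this class, 137 counted steps show a median correction of +4.4 kcal/mol, with +4.0 kcal/mol to +4.7 kcal/mol for four in five; this step lies inside that range.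

For a further step of the class: add 4.4 kcal/mol to its electronic reaction energy to obtain the one with zero-point energy; margin 0.4 kcal/mol, that range's farthest reach from its median; the margins told here describe the correction's spread, not the reaction energy's accuracy.

For this step the coarser estimate, -54.9 kcal/mol, meets the computed value to the tenth.

By the class's median, -59.4 kcal/mol plus 4.4 kcal/mol, the estimate for this step is -55.0 kcal/mol: a gap of 0.1 kcal/mol to the computed -54.9 kcal/mol, inside the class's margin of 0.4 kcal/mol; of the two the rule by the count of molecules lands nearer. With the geometries unchanged, a better level, ωB97M-V/def2-TZVP, gives this step an electronic reaction energy of -55.2 kcal/mol.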